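`C/[CH:4]=[CH:1]/[CH:3]=[CH2:8].c1cncc(C[CH:9]=[O:2])c1`

An aldehyde, `[O:2]=[CH:9]Cc1cccnc1`, carries a pyridylmethyl group on its carbonyl carbon C9, and its carbonyl oxygen is O2. It meets a diene at the two termini C4 and C8. The methyl member starts from `[CH2:8]=[CH:3]/[CH:1]=[CH:4]/C`, with a methyl group on C4, and the hydrogen member starts from `[CH2:4]=[CH:1][CH:3]=[CH2:8]`, with a hydrogen on C4. The reaction of the methyl member is drawn as `C/[CH:4]=[CH:1]/[CH:3]=[CH2:8].c1cncc(C[CH:9]=[O:2])c1>>C[C@@H:4]1[CH:1]=[CH:3][CH2:8][O:2][C@H:9]1Cc1cccnc1`. C4-C9 and C8-O2 form in the same step and close a ring of six atoms. C1-C3 rises to a double bond, and C1-C4, C3-C8 and C9-O2 drop to single bonds. The varied group stands directly on an atom that gains a bond, and the partner of that atom, C9, bears the pyridylmethyl group.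

From the structures alone, a methyl group on C4 would enrich the diene somewhat. The forecaster reasoned that such a methyl would push nucleophilic character toward C8, the terminus bound for O2. Its donation would then be largely wasted at C4-C9. Two substituted carbons facing each other at that bond should also carry some torsional cost. The forecaster concluded that these penalties would slightly outweigh the donation. The methyl member should then have the higher of the two barriers, and the forecaster guessed a figure for the gap.

Here the level is ωB97M-V/def2-TZVP//B3LYP-D3(BJ)/def2-SVP in the gas phase, energies are told in electronic energy and a barrier is measured from the separated molecules, save where something else is named. For the two barriers, the blind forecast that the hydrogen member would have the lower barrier holds: the barrier in electronic energy above the separated molecules at ωB97M-V/def2-TZVP//B3LYP-D3(BJ)/def2-SVP in the gas phase for the methyl member, 25.8 kcal/mol, is higher than that for the hydrogen member, 24.5 kcal/mol. The blind forecast of 1.5 kcal/mol for the gap by which the hydrogen member would lie below the other, both barriers taken in electronic energy above the separated molecules at ωB97M-V/def2-TZVP//B3LYP-D3(BJ)/def2-SVP in the gas phase, came out 0.2 kcal/mol too large, which counts as a hit. In the calculation, the barrier in electronic energy above the separated molecules at ωB97M-V/def2-TZVP//B3LYP-D3(BJ)/def2-SVP in the gas phase of the methyl member lies 1.3 kcal/mol above that of the hydrogen member.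

In both members the reacting atoms form a ring of six atoms at the transition state, in the exo arrangement. The methyl group stands on C4. The bond to look at next is C4-C9. C4-C9 at the transition state of the hydrogen member, 2.05 Å, is shorter than that bond at the transition state of the methyl member, 2.09 Å. At the other terminus, C8-O2 at the transition state of the hydrogen member, 2.05 Å, is longer than that bond at the transition state of the methyl member, 2.00 Å. Bond orders are Wiberg bond orders in the IAO basis, at B3LYP-D3(BJ)/def2-SVP. The mean share of their change in bond order that the two forming bonds have made at the transition state of the hydrogen member, 42%, and that at the transition state of the methyl member, 43%, are about the same. Along the path, the transition state is central in both members. The two transition states carry a synchronicity of 0.86 at the transition state of the hydrogen member and a synchronicity of 0.91 at the transition state of the methyl member. At the end of the step, the reaction energy in electronic energy between the separate, relaxed molecules of the two sides at ωB97M-V/def2-TZVP//B3LYP-D3(BJ)/def2-SVP in the gas phase for the methyl member, -27.5 kcal/mol, is higher than that for the hydrogen member, -28.8 kcal/mol. The barrier in electronic energy above the separated molecules at B3LYP-D3(BJ)/def2-SVP in the gas phase for the hydrogen member, 18.6 kcal/mol, is lower than that for the methyl member, 19.7 kcal/mol.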